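One look at `FC(F)[N:8]1[C:6](c2ccccc2)=[CH:3][C:9](=[O:7])[C:1]1=[O:10]>>FC(F)/[N:8]=[C:6](\c1ccccc1)[CH:3]=[C:9]=[O:7].[C-:1]#[O+:10]` draws the eye to C1, the ring carbon that carries O10 and sits between N8 and C9. The forecaster pictured C1 and O10 leaving the ring together. The step drawn here, read from left to right, is a loss of carbon monoxide from a pyrrole-2,3-dione to an imidoylketene.

The reactant is a five-membered ring with a phenyl group and a difluoromethyl group on it. The phenyl group sits on C6 and the difluoromethyl group on N8. Both of the ring bonds to C1 must go: N8-C1 breaks and C1-C9 breaks. On the right of the arrow, N8-C6 rises to a double bond, C9-C3 rises to a double bond and C1-O10 rises to a triple bond, while C3-C6 drops to a single bond. C9 keeps O7 and ends up as the ketene carbon.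

The forecaster reasoned that C1-C9 links two carbonyl carbons in a weak single bond with no conjugation to support it. It expected that bond to stretch the furthest. The forecaster judged N8-C1 to be an amide-type bond with some double-bond character from the nitrogen lone pair. It reasoned that the difluoromethyl group would weaken that donation. N8-C1 should then lag behind C1-C9 and still lengthen appreciably. At the saddle point the carbon-carbon bond should be clearly the longer of the two.

The height of the barrier was the next question. The forecaster assumed that a ring dione of this kind would need forcing thermal conditions to part with carbon monoxide. It reasoned that the difluoromethyl group would raise the barrier relative to an alkyl group by giving the nitrogen lone pair less chance to assist. The forecaster judged the barrier from those two points.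

The look of the transition state came last. The forecaster assumed that the step would cost energy overall. It argued that the ketene at C9 and the imine at C6 would already be taking shape by the time C1 departs. It reasoned that conjugation across the phenyl group, the imine and the ketene would help the product. The forecaster concluded that the transition state should be central.

Now the calculation takes over, beginning with the energy. The setting, unless another is named: electronic energy with zero-point energy, ωB97M-V/def2-TZVP//B3LYP-D3(BJ)/def2-SVP, the gas phase, with a barrier measured from the reactant at its lowest located minimum. For this ring the calculation gives a 37.5 kcal/mol barrier in electronic energy with zero-point energy above the reactant at its lowest located minimum at ωB97M-V/def2-TZVP//B3LYP-D3(BJ)/def2-SVP in the gas phase. The blind forecast of 35.0 kcal/mol for the barrier in electronic energy with zero-point energy above the reactant at its lowest located minimum at ωB97M-V/def2-TZVP//B3LYP-D3(BJ)/def2-SVP in the gas phase came out 2.5 kcal/mol too low. For the whole step there is a reaction energy that comes to 22.5 kcal/mol in electronic energy with zero-point energy between the separate, relaxed molecules of the two sides at ωB97M-V/def2-TZVP//B3LYP-D3(BJ)/def2-SVP in the gas phase.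

Next come the two ring bonds to C1, taken one at a time. The ring on the left of the arrow has an N8-C1 distance of 1.41 Å at the reactant end of the path. The optimised saddle point has an N8-C1 distance of 2.12 Å at the transition state. The forecast of 1.78 Å for N8-C1 came out 0.34 Å too short. On the other side of C1, the ring has a C1-C9 distance of 1.56 Å at the reactant end of the path. The same saddle point has a C1-C9 distance of 2.26 Å at the transition state. The forecast of 2.15 Å for C1-C9 came out 0.11 Å too short, which counts as a hit.

Lengths are one view of the saddle point, and the electrons give another. The charges are IAO charges and the bond orders are of Wiberg's kind, in the IAO basis, at B3LYP-D3(BJ)/def2-SVP. The departing carbon has 0.39 e on C1 at the reactant end of the path, and the saddle point carries 0.19 e on C1 at the transition state. The nitrogen has -0.21 e on N8 at the reactant end of the path and then -0.31 e on N8 at the transition state. The remaining carbonyl carbon has 0.30 e on C9 at the reactant end of the path and then 0.45 e on C9 at the transition state.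

What do the bonds look like at that point? Along the chain that stays, the saddle point has an N8-C6 bond order of 1.57 and a C3-C6 bond order of 1.20. At the ketene end stand a C9-C3 bond order of 1.48 and an O7-C9 bond order of 2.02. The departing unit has a C1-O10 bond order of 2.34. For the two ring bonds, the bond order of N8-C1 at the transition state, 0.29, and that of C1-C9, 0.24, are about the same.

How far along the path does that put the molecule? N8-C1 has made 74% of its change in bond order at the transition state, and C1-C9 has made 72% of its change in bond order. On average the two breaking bonds stand at 73% of their change in bond order. The blind forecast that the transition state would be central does not hold: the saddle point is late.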